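`[H]/N=[C:4](\[N:3]=[C:1]=O)[NH:2]N`

N2-C1 has to form and N2-C4 has to break in the reaction `[H]/N=[C:4](\[N:3]=[C:1]=O)[NH:2]N>>N=[C:4]=[N:3][C:1](=O)[NH:2]N`. A carbon-nitrogen bond forms, a carbon-nitrogen bond breaks, a carbon-nitrogen single bond becomes a double bond and a carbon-nitrogen double bond becomes a single bond: this step and the other members of its class, steps that start from one molecule, taken from a public data set and computed anew, share this pattern of bonds. Of a structure only the changing bonds, and which of them have an atom in common, decide on membership; 10 non-hydrogen atoms is the largest member's size. The reactant is a single open-chain molecule built around C4, which carries three nitrogen atoms. One is a terminal imine nitrogen with one hydrogen, joined to C4 by a double bond; the other two are N3 and N2, each joined to C4 by a single bond. N3 belongs to an isocyanate group, in which C1 holds double bonds to N3 and to an oxygen atom. N2 bears one hydrogen and an amino group, and with that amino group it forms a hydrazine unit. C1 and C4 are both bonded to N3 and have no bond to each other. N2 passes from C4 to C1, taking its hydrogen and amino group along. N3-C1 drops to a single bond, and C4-N3 rises to a double bond. At the saddle point, N2, C1, N3 and C4 form a ring of four atoms. The product holds a carbodiimide unit, with C4 now doubly bonded to both of its nitrogen neighbours, and C1 is now a carbonyl carbon bonded to N3 and N2. Electronic energies in the gas phase, barriers from the minimum at the reactant end of the path; both levels on geometries from B3LYP-D3(BJ)/def2-SVP. 35.5 kcal/mol at M06-2X/def2-TZVP, 33.5 kcal/mol at ωB97M-V/def2-TZVP: this step's barrier moves by -2.0 kcal/mol between the two. In its class, 116 steps computed alike, the same change comes to -1.6 kcal/mol in the median and to between -2.4 kcal/mol and -0.6 kcal/mol in eight of ten: this step lies inside that span. Take the barrier at M06-2X/def2-TZVP of a next step computed alike and add the median of its class; the barrier at ωB97M-V/def2-TZVP should lie within 1.0 kcal/mol of that: of the steps counted, eight of ten or more bear that out. Left as it stands, this step's 35.5 kcal/mol at M06-2X/def2-TZVP lies 2.0 kcal/mol from its barrier at ωB97M-V/def2-TZVP; adding the median gives 33.9 kcal/mol and leaves 0.4 kcal/mol: within the allowance. This step is one of the 116 steps counted.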